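The bonds to be made and broken carry their atom labels in this drawing: `C=C[CH2:4][CH2:3][N+:5](C)(C)[O-:9]>>C=C[CH:4]=[CH2:3].C[N:5](C)[OH:9]`. The step drawn here, read from left to right, is a Cope elimination. One bond forms, H4-O9, and two break, H4-C4 and C3-N5. H4 passes from C4 to O9 within the one molecule. The starting material is an amine oxide. N5 carries a formal plus charge and holds two methyl groups, C3 and O9, and O9 carries a formal minus charge. C3 and C4 are the two methylene carbons of the chain, and C4 also bears a vinyl group. C4-C3 rises to a double bond, and with the vinyl group it makes up butadiene. The other product is neutral dimethylhydroxylamine, in which N5 holds the two methyl groups and O9. A solvent model enters by single points alone, on the geometries optimised in the gas phase; one level serves throughout, B3LYP-D3(BJ)/def2-SVP, and the energies are electronic; as its zero a barrier has the reactant at its lowest located minimum. This step's barrier stands at 20.1 kcal/mol in a conductor-like polarizable continuum model of acetonitrile and at 18.5 kcal/mol in the SMD (solvation model based on density) continuum model of acetonitrile: the change of model shifts the barrier by -1.6 kcal/mol. Among the steps counted for the class, 64 in all, the median shift of the barrier is -1.2 kcal/mol; eight of ten lie between -1.6 kcal/mol and -0.8 kcal/mol; this step belongs to those counted and lies at the lower edge of that span. If a further step of this class is in question, take 1.2 kcal/mol off its barrier in the conductor-like model of acetonitrile to estimate the one in the SMD model of acetonitrile; the margin on that is 0.4 kcal/mol, the span's greatest distance from the median; the margin is as wide as the shift scatters in the class and says nothing of a model's accuracy. With this step's own numbers the rule reads 20.1 kcal/mol less 1.2 kcal/mol, or 18.9 kcal/mol; the calculation in the SMD model of acetonitrile gives 18.5 kcal/mol; the two lie 0.4 kcal/mol apart, inside the margin; without the 1.2 kcal/mol of the rule the gap is 1.6 kcal/mol. On the same geometries the more reliable ωB97M-V/def2-TZVP puts this step's gas-phase barrier 8.1 kcal/mol higher than B3LYP-D3(BJ)/def2-SVP does.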